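Look at what sits on the reacting atoms in `Clc1ccccc1[N:5]=[N+:8]=[N-:1].CO/[CH:2]=[CH:9]/[N+](=O)[O-]>>CO[C@@H:2]1[N:1]=[N:8][N:5](c2ccccc2Cl)[C@H:9]1[N+](=O)[O-]`. On the azide, N5 carries the chlorophenyl ring, with the chlorine on the ring carbon next to the one bonded to N5. N8 stands in the middle of the chain of three nitrogens with its formal positive charge, and N1 stands at the open end and carries no group at all. On the alkene, C2 carries the methoxy group through its oxygen, and C9 carries the nitro group through its nitrogen.

Now read across the arrow. N5-C9 forms, and N1-C2 forms. C9-C2 drops to a single bond, and N5-N8 drops to a single bond. The product holds a ring of five atoms, three nitrogens and two carbons, with the methoxy group and the nitro group on neighbouring ring carbons. As drawn, from left to right, this step is a 1,3-dipolar cycloaddition of an azide to an alkene.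

What is open here? How high is the barrier? And when you hear a barrier quoted, from which starting point was it counted, and with which level of theory? Let us fix a convention and then vary one thing at a time.

To begin, here the level is ωB97M-V/def2-TZVP//B3LYP-D3(BJ)/def2-SVP in the gas phase, energies are told in electronic energy and a barrier is measured from the separated molecules, save where something else is named. Your reference number for this saddle point is a barrier of 21.1 kcal/mol in electronic energy above the separated molecules at ωB97M-V/def2-TZVP//B3LYP-D3(BJ)/def2-SVP in the gas phase.

What other starting point is there? Two partners can also meet and form a complex, and that complex is a minimum at the reactant end of the path. Count from it, and the same saddle point comes out with a barrier of 28.4 kcal/mol in electronic energy above the complex of the two partners at ωB97M-V/def2-TZVP//B3LYP-D3(BJ)/def2-SVP in the gas phase.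

How far apart do the two zeros lie at the level that gave the geometries? Counted from the complex of the two partners the barrier in electronic energy at B3LYP-D3(BJ)/def2-SVP in the gas phase is 9.0 kcal/mol higher than counted from the separated molecules. The depth of the complex is no sharp number here: in a double-zeta basis close partners borrow each other's basis functions, and that lowers both the complex and the transition state by a few kcal/mol against the separated molecules.

Now go back to the separated molecules and turn to the level of theory. Keep the geometries, change the method alone, and what do you get? On the geometries optimised at B3LYP-D3(BJ)/def2-SVP, the saddle point's and those of the minima on both sides, the barrier in electronic energy above the separated molecules in the gas phase comes to 16.6 kcal/mol at B3LYP-D3(BJ)/def2-SVP, 24.5 kcal/mol at M06-2X/def2-TZVP, 16.2 kcal/mol at PBE0-D3(BJ)/def2-SVP and 21.1 kcal/mol at ωB97M-V/def2-TZVP.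

You can set each of these against the level of the geometries themselves. From B3LYP-D3(BJ)/def2-SVP to M06-2X/def2-TZVP//B3LYP-D3(BJ)/def2-SVP the barrier, counted from the separated molecules, rises by 7.9 kcal/mol; both barriers are in electronic energy in the gas phase. And the next comparison? From B3LYP-D3(BJ)/def2-SVP to PBE0-D3(BJ)/def2-SVP//B3LYP-D3(BJ)/def2-SVP the barrier, counted from the separated molecules, moves by 0.4 kcal/mol: the two values count as about the same; both barriers are in electronic energy in the gas phase.

Where does the step lead? The step has a -13.6 kcal/mol reaction energy in electronic energy between the minima at the two ends of the path at B3LYP-D3(BJ)/def2-SVP in the gas phase. The same step has a -21.8 kcal/mol reaction energy in electronic energy between the minima at the two ends of the path at ωB97M-V/def2-TZVP//B3LYP-D3(BJ)/def2-SVP in the gas phase.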